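We stand at the reactant end of the path, with the molecule as drawn on the left of the board: `Fc1c(F)c(F)c(-c2cc[c:6]([N:8]=[N+:2]=[N-:3])[n:1]c2)c(F)c1F>>Fc1c(F)c(F)c(-c2cc[c:6]3[n:8][n:2][n:3][n:1]3c2)c(F)c1F`. As drawn, from left to right, this step is an azide-tetrazole ring closure.

Let us read the left side slowly and take the atoms one at a time. There is a six-membered pyridine ring with a single ring nitrogen, N1. The carbon next to that nitrogen, C6, carries the azide group, a chain of three nitrogens: N8 is attached to C6, N2 stands in the middle and N3 stands at the open end. The ring carbon opposite C6 carries a pentafluorophenyl group.

Now the right side. A second ring stands there, five-membered, with four nitrogens and one carbon, fused to the six-membered ring. Its atoms are C6, N8, N2, N3 and N1. Left and right hold the same atoms, so nothing leaves and nothing joins: one molecule reworks its own bonds. The pentafluorophenyl group is drawn alike on both sides, so it stays off our list.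

What goes on the list? The bond drawn as new is N1-N3, which forms. Charges are IAO charges and bond orders are Wiberg bond orders in the IAO basis. By those computed orders two other bonds change as well: C6-N8 has its order go up, and N2-N3 has its order go down.

So here are our questions, written in the corner of the board. Does the path run in one stage or in several? Where along the path does the transition state lie? How high is the barrier? How far has N1-N3 come near the top? And where does the product end stand relative to the reactant end?

Now we walk the path from left to right, and we fix our convention for the energies. Barriers are counted from the minimum at the reactant end of the path; unless something else is named they are given in electronic energy, in the gas phase, at B3LYP-D3(BJ)/def2-SVP. We take the shape of the path next. The path runs in one stage. Where on it is the top? The transition state comes at 49% of the stretch of the path in which the bonds change. Judged by how far the bond changes have come, the transition state is early.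

And the height of that pass? For this the calculation gives a 21.0 kcal/mol barrier in electronic energy above the minimum at the reactant end of the path at B3LYP-D3(BJ)/def2-SVP in the gas phase. Beside it stands a 20.5 kcal/mol barrier in electronic energy above the minimum at the reactant end of the path at ωB97M-V/def2-TZVP//B3LYP-D3(BJ)/def2-SVP in the gas phase.

Let us turn from energies to the molecule. The pair to watch is N1 and N3, the ring nitrogen and the open end of the azide chain. At 50% of the stretch of the path in which the bonds change the electronic energy at B3LYP-D3(BJ)/def2-SVP in the gas phase is 21.0 kcal/mol above the minimum at the reactant end of the path, with N1-N3 at 1.95 Å (bond order 0.47). At what point does this new bond reach the midpoint of its change? N1-N3 reaches half of its change at 60% of the stretch of the path in which the bonds change.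

We keep our eyes on the same pair of atoms and move on toward the right side of the board. At 95% of the stretch of the path in which the bonds change the electronic energy at B3LYP-D3(BJ)/def2-SVP in the gas phase is 8.5 kcal/mol above the minimum at the reactant end of the path, with N1-N3 at 1.46 Å (bond order 1.06). The point at 95% of that stretch is not the path's end: its energy stands 5.7 kcal/mol above the minimum at the product end of the path. For the step we have a reaction energy in electronic energy between the minima at the two ends of the path at B3LYP-D3(BJ)/def2-SVP in the gas phase that comes to 2.8 kcal/mol. With the geometries unchanged, a better level, ωB97M-V/def2-TZVP, gives this step a reaction energy of -3.0 kcal/mol. In electronic energy the step is therefore downhill, not uphill.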